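Look at what sits on the reacting atoms in `C[C:7](C)=[S+:3][O-:6].c1cncc([C:9]#[CH:1])c1>>C[C:7]1(C)[S:3][O:6][CH:1]=[C:9]1c1cccnc1`. C7 carries two methyl groups and is double-bonded to S3, which holds O6. On the alkyne, C9 carries the pyridine ring, while C1 carries a lone hydrogen. Two bonds form, C7-C9 and O6-C1. C7-S3 drops to a single bond, and the triple bond C9-C1 ends as a double bond in the ring. The product holds a five-membered ring with sulfur and oxygen next to each other.

The step drawn here, read from left to right, is a 1,3-dipolar cycloaddition of a sulfine (a thiocarbonyl oxide) to an alkyne.

The forecaster reasoned that a carbon with two methyl groups meeting an alkyne carbon with a ring on it should raise the barrier somewhat. It reasoned that the linear alkyne should be a slightly poorer partner because it would have to bend at the transition state. The forecaster reasoned that two strong sigma bonds would replace one pi bond of the alkyne and the weak pi system of the sulfine. It expected the weak sulfur-oxygen single bond of the ring to pay some of that back. The forecaster concluded that the step should be clearly downhill.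

For the figures that come next, barriers are counted from the separated molecules; unless something else is named they are given in electronic energy, in the gas phase, at ωB97M-V/def2-TZVP//B3LYP-D3(BJ)/def2-SVP. For the climb to the transition state, the calculation finds a barrier in electronic energy above the separated molecules at ωB97M-V/def2-TZVP//B3LYP-D3(BJ)/def2-SVP in the gas phase that comes to 23.7 kcal/mol. The blind forecast of 21.0 kcal/mol for the barrier in electronic energy above the separated molecules at ωB97M-V/def2-TZVP//B3LYP-D3(BJ)/def2-SVP in the gas phase was 2.7 kcal/mol too low.

That figure is bare electronic energy. The same saddle point can be read in other kinds of energy. With zero-point energy the step shows a barrier in electronic energy with zero-point energy above the separated molecules at ωB97M-V/def2-TZVP//B3LYP-D3(BJ)/def2-SVP in the gas phase that comes to 24.7 kcal/mol. Enthalpy gives a barrier in enthalpy above the separated molecules at ωB97M-V/def2-TZVP//B3LYP-D3(BJ)/def2-SVP in the gas phase that comes to 24.1 kcal/mol. Free energy brings a barrier in free energy (harmonic, 1 atm) above the separated molecules at ωB97M-V/def2-TZVP//B3LYP-D3(BJ)/def2-SVP in the gas phase that comes to 37.9 kcal/mol. Going from electronic energy to free energy (harmonic, 1 atm) at B3LYP-D3(BJ)/def2-SVP in the gas phase raises the barrier, counted from the separated molecules, by 14.1 kcal/mol. The low modes after Grimme bring a barrier in free energy (low modes after Grimme, 1 atm) above the separated molecules at ωB97M-V/def2-TZVP//B3LYP-D3(BJ)/def2-SVP in the gas phase that comes to 38.6 kcal/mol.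

The standard state of a free energy for dissolved molecules refers each species to a fixed concentration, a set amount of substance per volume of liquid, and a gas pressure plays no part in it. The molar standard state gives a barrier in free energy (harmonic, 1 M) above the separated molecules at ωB97M-V/def2-TZVP//B3LYP-D3(BJ)/def2-SVP in the gas phase that comes to 36.0 kcal/mol. With the low modes after Grimme on that same state, the step shows a barrier in free energy (low modes after Grimme, 1 M) above the separated molecules at ωB97M-V/def2-TZVP//B3LYP-D3(BJ)/def2-SVP in the gas phase that comes to 36.7 kcal/mol.

Where does the step lead? The step has a -45.6 kcal/mol reaction energy in electronic energy between the separate, relaxed molecules of the two sides at ωB97M-V/def2-TZVP//B3LYP-D3(BJ)/def2-SVP in the gas phase. The blind forecast of -31.0 kcal/mol for the reaction energy in electronic energy between the separate, relaxed molecules of the two sides at ωB97M-V/def2-TZVP//B3LYP-D3(BJ)/def2-SVP in the gas phase was 14.6 kcal/mol too high. The step also shows a -39.5 kcal/mol reaction energy in electronic energy between the minima at the two ends of the path at ωB97M-V/def2-TZVP//B3LYP-D3(BJ)/def2-SVP in the gas phase. A second figure is a -47.9 kcal/mol reaction energy in electronic energy between the minima at the two ends of the path at B3LYP-D3(BJ)/def2-SVP in the gas phase.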